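The bonds of this step change within a ring of six atoms at the saddle point, a boat, and the reaction as drawn is `O=[N+]([O-])[C:1]([CH2:7][CH2:9][CH:5]=[CH2:8])=[CH2:2]>>O=[N+]([O-])[C:1](=[CH2:7])[CH2:2][CH2:8][CH:5]=[CH2:9]`. Take the left side atom by atom. C1 carries the nitro group and is doubly bonded to the terminal methylene C2. Its remaining carbon neighbour is C7, a methylene group joined to a further methylene group, C9. C9 is joined to C5, which bears one hydrogen and is doubly bonded to the terminal methylene C8. These six carbons make one open chain, C2, C1, C7, C9, C5, C8, with a double bond at each end and the single bond C9-C7 in the middle. The two ends of the chain, C2 and C8, are the atoms that become bonded in this step.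

Now the right side. C8-C2 forms and C9-C7 breaks, so one bond is made and one is lost. C5-C9 rises to a double bond, and C7-C1 rises to a double bond. C8-C5 drops to a single bond, and C1-C2 drops to a single bond. Each double bond has moved one position along the chain, which makes the step a Cope rearrangement. The nitro group stays on C1. C7 and C9 are now the terminal methylene groups, while C2 and C8 are the methylene groups inside the chain. Stripped of the labels, both sides are written `C=CCCC(=C)[N+](=O)[O-]`: the atoms have exchanged their roles and the constitution is the same. How high is the barrier to this exchange of bonds?

No structure was relaxed in a solvent: each number there rests on single points at the gas-phase geometries and is set against the gas phase; energies are electronic, at B3LYP-D3(BJ)/def2-SVP, the barrier counted from the minimum at the reactant end of the path; 0.5 kcal/mol or less counts as about the same. The calculation gives the rearrangement a barrier of 36.0 kcal/mol in the gas phase. In acetonitrile the conductor-like model lowers the barrier by 1.3 kcal/mol and SMD lowers it by 1.4 kcal/mol. In toluene the conductor-like model lowers the barrier by 0.7 kcal/mol and SMD lowers it by 0.7 kcal/mol. In the conductor-like model the barrier comes out 0.6 kcal/mol lower in acetonitrile than in toluene. Charges are IAO charges. The labelled atoms are the six carbons of the chain as drawn, C1, C2, C5, C7, C8 and C9, and the bonds that change at them are C8-C2, C9-C7, C5-C9, C7-C1, C8-C5 and C1-C2. The labelled atoms bear about as much charge, whatever its sign, at the transition state as at the reactant end of the path. Of every 100 steps computed alike whose labelled atoms bear about as much charge, signs aside, at the transition state, acetonitrile in the conductor-like model lowers the barrier in 51, leaves it about the same in 33 and raises it in 16: this step is one of the 51 with the lower barrier; in SMD acetonitrile lowers this step's barrier.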